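The forecaster had the two drawn structures, the list of bonds that change, and the method to be used. It had no geometry and no energy. The reactant is `C=[CH:3][O:1][N:9](N)[C:2](O)=[O:4]` and the product is `C=[CH:3]/[O+:4]=[C:2](/O)[N:9](N)[O-:1]`. Read side by side, the drawings say what has to happen. The vinyl carbon C3 sits on O1, the oxygen bound to N9. In the product it sits on O4, the oxygen that was the carbonyl oxygen on C2. C3-O4 forms and C3-O1 breaks. The atoms C3, O1, N9, C2 and O4 close a ring of five atoms as the vinyl group moves across. The product is drawn with a formal positive charge on O4 and a formal negative charge on O1, while the reactant is drawn with no formal charges at all.

From these drawings the forecaster reasoned that the step is a displacement at an alkene carbon. It pictured a lone pair of O4 attacking C3 as O1 departs with the bonding electrons. The forecaster judged such a displacement to be difficult, since incoming and leaving oxygen would crowd into the same region around C3. It also argued that the five-atom arrangement around a migrating alkene carbon would add to the cost. The forecaster thought that separated charges with no solvent around them should place the product high above the reactant. All three points led it to expect a very high barrier. The forecaster inferred that a costly, charge-separating step should have a late transition state. It therefore expected the new bond to be fairly well made and the old one considerably stretched, and it guessed that the forming bond would be the shorter of the two.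

Now to the optimised saddle point, starting with the geometry around C3. The new bond appears as C3-O4 measuring 1.69 Å at the transition state, against C3-O4 measuring 1.39 Å at the product end of the path. The blind forecast of 1.90 Å for C3-O4 at the transition state is 0.21 Å longer than the calculated value. The old bond starts with C3-O1 measuring 1.37 Å at the reactant end of the path, and the saddle point has C3-O1 measuring 1.82 Å at the transition state. On that distance, the forecast of 2.05 Å for C3-O1 is 0.23 Å longer than the calculated value.

Lengths alone do not tell how far each bond has come, and bond orders are the tool for that. A word on definitions: charges are IAO charges and bond orders are Wiberg bond orders in the IAO basis, at B3LYP-D3(BJ)/def2-SVP. At the saddle point, C3-O4 has made 60% of its change in bond order at the transition state, and C3-O1 has made 54% of its change in bond order. Across the pair, on average the two forming and breaking bonds stand at 57% of their change in bond order. The calculation also reports a synchronicity of 0.95 at the transition state, and along the path the bonds change in one stage. The two neighbouring bonds in the ring take part as well, with a C2-O4 bond order of 1.31 at the transition state and an N9-C2 bond order of 1.30. As for where the saddle point lies along the path, the blind forecast that the transition state would be late does not hold: the transition state is central.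

The charges on the three atoms at the centre of the exchange can be followed in pairs. The leaving oxygen goes from O1 with a charge of -0.26 e at the reactant end of the path to O1 with a charge of -0.45 e at the transition state. The incoming oxygen goes from O4 with a charge of -0.48 e at the reactant end of the path to O4 with a charge of -0.38 e at the transition state. The migrating carbon goes from C3 with a charge of 0.07 e at the reactant end of the path to C3 with a charge of 0.14 e at the transition state.

That leaves the energies. For these, what follows is electronic energy at M06-2X/def2-TZVP on geometries from B3LYP-D3(BJ)/def2-SVP in the gas phase wherever nothing else is named, with each barrier counted from the minimum at the reactant end of the path. The two ends of the path are separated by a reaction energy in electronic energy between the minima at the two ends of the path at M06-2X/def2-TZVP//B3LYP-D3(BJ)/def2-SVP in the gas phase that comes to 34.3 kcal/mol. Other methods on the same geometries give a barrier of 58.6 kcal/mol in electronic energy above the minimum at the reactant end of the path at B3LYP-D3(BJ)/def2-SVP in the gas phase and a barrier of 58.2 kcal/mol in electronic energy above the minimum at the reactant end of the path at ωB97M-V/def2-TZVP//B3LYP-D3(BJ)/def2-SVP in the gas phase. The climb to the saddle point comes out as a barrier of 59.7 kcal/mol in electronic energy above the minimum at the reactant end of the path at M06-2X/def2-TZVP//B3LYP-D3(BJ)/def2-SVP in the gas phase. The blind forecast of 50.0 kcal/mol for the barrier in electronic energy above the minimum at the reactant end of the path at M06-2X/def2-TZVP//B3LYP-D3(BJ)/def2-SVP in the gas phase lies 9.7 kcal/mol under the calculated value.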